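`C[C:9](C)=[N+:2]=[N-:1].CCC[C:6](C)=[CH2:8]`

Two bonds have to be made, C9-C8 and N1-C6, and none is drawn as broken outright. Two others change their drawn order: C9-N2 drops to a single bond, and C8-C6 drops to a single bond. The reaction as drawn is `C[C:9](C)=[N+:2]=[N-:1].CCC[C:6](C)=[CH2:8]>>CCC[C@:6]1(C)[N:1]=[N:2][C:9](C)(C)[CH2:8]1`. As drawn, from left to right, this step is a 1,3-dipolar cycloaddition of a diazo compound to an alkene.

The diazo compound `C[C:9](C)=[N+:2]=[N-:1]` is a chain of three atoms: C9 carries two methyl groups and is doubly bonded to N2, N2 bears the formal positive charge, and the terminal N1 bears the formal negative charge. The alkene `CCC[C:6](C)=[CH2:8]` has a methylene end at C8, doubly bonded to C6, and C6 carries a methyl group and a propyl chain. Each partner thus offers two ends to the other: C9 and N1 on the one, C8 and C6 on the other. The labels pair them, C9 with C8 and N1 with C6, so the carbon bearing two methyl groups meets the methylene end, and the terminal nitrogen meets the carbon bearing the propyl chain. The product `CCC[C@@:6]1(C)[CH2:8][C:9](C)(C)[N:2]=[N:1]1` holds a five-membered ring. In it, C6 keeps its methyl and propyl groups, C9 keeps its two methyl groups, C8 links C9 and C6, and both formal charges are gone.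

The setting, unless another is named: electronic energy, B3LYP-D3(BJ)/def2-SVP, the gas phase, with a barrier measured from the complex of the two partners. The bond orders are of Wiberg's kind, in the IAO basis.

The atoms to watch on the climb are C9 with C8 and N1 with C6: at 25% of the stretch of the path in which the bonds change, the electronic energy at B3LYP-D3(BJ)/def2-SVP in the gas phase is 15.4 kcal/mol above the complex of the two partners, with C9-C8 at 2.38 Å (bond order 0.20), N1-C6 at 2.40 Å (0.17). Where does the transition state lie? The transition state is reached at 35% of the stretch of the path in which the bonds change. Is it early or late? Early or late is judged here by the bond orders: on average the two forming bonds have come 30% of their way at the transition state (early under 40%, late over 60%), which makes it early; the place on the way, in per cent of the stretch, is a second measure. How high is that transition state? The calculation finds a barrier that comes to 16.5 kcal/mol in electronic energy above the complex of the two partners at B3LYP-D3(BJ)/def2-SVP in the gas phase. Beside it stands a barrier that comes to 18.1 kcal/mol in electronic energy above the complex of the two partners at ωB97M-V/def2-TZVP//B3LYP-D3(BJ)/def2-SVP in the gas phase.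

Then the bonds to look at remain C9-C8 and N1-C6: at 50% of the stretch of the path in which the bonds change, the electronic energy at B3LYP-D3(BJ)/def2-SVP in the gas phase is 13.5 kcal/mol above the complex of the two partners, with C9-C8 at 2.09 Å (bond order 0.55), N1-C6 at 2.17 Å (0.44). From the point at 50% of that stretch the energy has 43.5 kcal/mol yet to fall to the minimum at the product end of the path. The whole step carries a reaction energy that comes to -30.0 kcal/mol in electronic energy between the minima at the two ends of the path at B3LYP-D3(BJ)/def2-SVP in the gas phase. B3LYP-D3(BJ)/def2-SVP puts this step's reaction energy too high: on the same geometries ωB97M-V/def2-TZVP gives -39.1 kcal/mol.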